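Looking at this as somebody who makes rings, I start with the drawing: `C[N+:8](=[CH2:3])[N-:7]C(=O)C(F)(F)F.CO[C:2](C)=[CH2:5]>>CO[C@@:2]1(C)[CH2:3][N:8](C)[N:7](C(=O)C(F)(F)F)[CH2:5]1`. On the left partner, N8 carries a methyl group and the formal plus charge, and it is double-bonded to the bare methylene C3. Its neighbour N7 carries the formal minus charge and a trifluoroacetyl group, with the carbonyl directly on that nitrogen. On the alkene, C2 carries a methoxy group and a methyl group, and C5 is a bare methylene end.

The step drawn here, read from left to right, is a 1,3-dipolar cycloaddition of an azomethine imine to an alkene. Reading across the arrow, C3-C2 forms and N7-C5 forms. C3-N8 drops to a single bond, and C2-C5 drops to a single bond. In the product, C2, C3, N8, N7 and C5 make a five-membered ring, with the trifluoroacetyl group on N7 and the methoxy and methyl groups on C2.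

The transition state has the exo shape, and it was located, along with the minima on both sides, at B3LYP-D3(BJ)/def2-SVP in the gas phase. Every other level here is a single point on those same structures. For anyone planning this reaction, the questions are plain. How high is the barrier? How far does that number differ from level to level, with the structures left alone?

For the numbers, what follows is electronic energy at B3LYP-D3(BJ)/def2-SVP in the gas phase wherever nothing else is named, with each barrier counted from the separated molecules.

Take the basis set first, with the functional kept. Going from B3LYP-D3(BJ)/def2-SVP to B3LYP-D3(BJ)/6-31G(d)//B3LYP-D3(BJ)/def2-SVP, in electronic energy in the gas phase, moves the barrier, counted from the separated molecules, by 0.5 kcal/mol, which counts as about the same. A second swap of basis set comes next. Going from B3LYP-D3(BJ)/def2-SVP to B3LYP-D3(BJ)/def2-TZVP//B3LYP-D3(BJ)/def2-SVP, in electronic energy in the gas phase, raises the barrier, counted from the separated molecules, by 5.6 kcal/mol.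

Three levels with other functionals remain, taken one at a time. Going from B3LYP-D3(BJ)/def2-SVP to M06-2X/6-311+G(d,p)//B3LYP-D3(BJ)/def2-SVP, in electronic energy in the gas phase, raises the barrier, counted from the separated molecules, by 5.0 kcal/mol. Next, going from B3LYP-D3(BJ)/def2-SVP to PBE0-D3(BJ)/def2-TZVP//B3LYP-D3(BJ)/def2-SVP, in electronic energy in the gas phase, raises the barrier, counted from the separated molecules, by 4.1 kcal/mol. Finally, going from B3LYP-D3(BJ)/def2-SVP to ωB97X-D/def2-SVP//B3LYP-D3(BJ)/def2-SVP, in electronic energy in the gas phase, raises the barrier, counted from the separated molecules, by 3.1 kcal/mol.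

As for the barriers themselves, keeping the structures of the saddle point and of the minima on both sides as B3LYP-D3(BJ)/def2-SVP gave them, the barrier in electronic energy above the separated molecules in the gas phase is 13.2 kcal/mol at B3LYP-D3(BJ)/def2-SVP, 12.7 kcal/mol at B3LYP-D3(BJ)/6-31G(d), 18.8 kcal/mol at B3LYP-D3(BJ)/def2-TZVP, 18.2 kcal/mol at M06-2X/6-311+G(d,p), 17.3 kcal/mol at PBE0-D3(BJ)/def2-TZVP and 16.3 kcal/mol at ωB97X-D/def2-SVP.

What about the whole change, from the two separate molecules to the finished ring? The step has a reaction energy in electronic energy between the separate, relaxed molecules of the two sides at B3LYP-D3(BJ)/def2-SVP in the gas phase that comes to -38.2 kcal/mol. In the same order of levels, next stands a reaction energy in electronic energy between the separate, relaxed molecules of the two sides at B3LYP-D3(BJ)/6-31G(d)//B3LYP-D3(BJ)/def2-SVP in the gas phase that comes to -38.3 kcal/mol. Then comes a reaction energy in electronic energy between the separate, relaxed molecules of the two sides at B3LYP-D3(BJ)/def2-TZVP//B3LYP-D3(BJ)/def2-SVP in the gas phase that comes to -28.5 kcal/mol. After that stands a reaction energy in electronic energy between the separate, relaxed molecules of the two sides at M06-2X/6-311+G(d,p)//B3LYP-D3(BJ)/def2-SVP in the gas phase that comes to -39.5 kcal/mol. The fifth entry is a reaction energy in electronic energy between the separate, relaxed molecules of the two sides at PBE0-D3(BJ)/def2-TZVP//B3LYP-D3(BJ)/def2-SVP in the gas phase that comes to -38.2 kcal/mol. Last comes a reaction energy in electronic energy between the separate, relaxed molecules of the two sides at ωB97X-D/def2-SVP//B3LYP-D3(BJ)/def2-SVP in the gas phase that comes to -46.0 kcal/mol. Endo and exo go by the alkene's methyl group here, and not by its ether group.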